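`C/[CH:4]=[N+:3](/C)[O-:7].NC(=O)[CH:5]=[CH2:9]`

Notes to self on the nitrone plus acrylamide cycloaddition. Bonds that change: C4-C9 forms and O7-C5 forms. Those are the two new bonds. Alongside them, C4-N3 drops to a single bond and C9-C5 drops to a single bond. Nothing is drawn as breaking outright.

The whole reaction with its labels is `C/[CH:4]=[N+:3](/C)[O-:7].NC(=O)[CH:5]=[CH2:9]>>C[C@H:4]1[N:3](C)[O:7][C@@H:5](C(N)=O)[CH2:9]1`. The first reactant is `C/[CH:4]=[N+:3](/C)[O-:7]`. In it C4 carries a methyl group and is doubly bonded to N3. N3 holds the formal positive charge and a methyl group of its own, and O7 holds the formal negative charge. The other reactant is `NC(=O)[CH:5]=[CH2:9]`. There C9 is the methylene end of the alkene, and C5 is the alkene carbon that bears the primary amide group. The product is `C[C@H:4]1[N:3](C)[O:7][C@@H:5](C(N)=O)[CH2:9]1`, a five-membered ring that runs through C4, N3, O7, C5 and C9. So the oxygen ends up on the carbon with the amide, and the methylene end is joined to the carbon that came from the nitrone. The calculation was done for the exo arrangement at the saddle point, with the amide carbonyl s-cis to the reacting C9-C5 double bond, and I take those two words, exo and s-cis, as given.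

Questions to carry along the path. How high is the climb? Where in the stretch of bond change does the transition state sit? Do the bonds change in one go or in separate stages? What do the two new bonds look like close to the start and close to the end?

Conventions, once, so that I do not mix things up later: the level is B3LYP-D3(BJ)/def2-SVP in the gas phase and the energies are given in electronic energy, unless something else is named; a barrier is counted from the complex of the two partners. For everything about how much of a bond is there, the bond orders are of Wiberg's kind, in the IAO basis and the charges are IAO charges.

Start at the reactant end and look at the two gaps that have to close, carbon to carbon and oxygen to carbon. 25% into the stretch of the path in which the bonds change, the electronic energy at B3LYP-D3(BJ)/def2-SVP in the gas phase stands at 11.7 kcal/mol above the complex of the two partners; C4-C9 is 2.44 Å long (bond order 0.15), O7-C5 is 2.41 Å long (0.12).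

Next thing to find is the top of the profile. In the calculation, the transition state lies at 48% of the stretch of the path in which the bonds change. Going by the bonds, judged by how far the bond changes have come, the transition state is early. The geometries at the top come out like this in the optimised path: 48% into the stretch of the path in which the bonds change, the electronic energy at B3LYP-D3(BJ)/def2-SVP in the gas phase stands at 16.5 kcal/mol above the complex of the two partners; C4-C9 is 2.08 Å long (bond order 0.45), O7-C5 is 2.20 Å long (0.31).

Now the height itself. The path's own level gives a 16.5 kcal/mol barrier in electronic energy above the complex of the two partners at B3LYP-D3(BJ)/def2-SVP in the gas phase. A single-point energy on the same geometries yields a 19.0 kcal/mol barrier in electronic energy above the complex of the two partners at ωB97M-V/def2-TZVP//B3LYP-D3(BJ)/def2-SVP in the gas phase.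

On the question of stages, along the path the bonds change in one stage. For each new bond I also want the midpoint of its change. The computed bond orders say that C4-C9 is half changed at 50% of the stretch of the path in which the bonds change, and that O7-C5 is half changed at 63% of that stretch.

What remains is the product end. The things to look at there are the two ring bonds that were made, and where the energy stands relative to the starting complex. 98% into the stretch of the path in which the bonds change, the electronic energy at B3LYP-D3(BJ)/def2-SVP in the gas phase stands at 10.0 kcal/mol below the complex of the two partners; C4-C9 is 1.57 Å long (bond order 0.95), O7-C5 is 1.60 Å long (0.84).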